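Which bonds change when the two partners of the step `[cH:6]1[cH:3][n:9][n:10][cH:5][n:7]1.CC(C)(C)C(=O)[CH:8]=[CH2:11]>>CC(C)(C)C(=O)[C@@H:8]1[C@H:5]2[N:10]=[N:9][C@H:3]([CH:6]=[N:7]2)[CH2:11]1` combine, and how high is the barrier of that step?

The bonds to be made are C3-C11 and C5-C8, and these are the two bonds that form. Neither partner loses a bond outright, so nothing breaks as drawn; the other seven changing bonds keep their atoms joined and change in order. C3 and C5 belong to the triazine, a six-membered ring that runs C3, N9, N10, C5, N7, C6 and back to C3. Two paths of two atoms each connect C3 and C5, one through N9 and N10 and one through C6 and N7, so these two carbons stand opposite each other in the ring. C8 and C11 belong to the ketone: C11 is the terminal methylene carbon of the vinyl group, and C8 is the vinyl carbon bonded to the carbonyl carbon, whose other neighbour is a tert-butyl group. The new bonds pair C11 with C3 and C8 with C5.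

In the same step C11-C8 drops to a single bond. Around the triazine ring, C3-N9, N10-C5, C6-C3 and C5-N7 drop to single bonds, and N9-N10 and C6-N7 rise to double bonds. C3 and C5 each keep their hydrogen and end with four single bonds, so they become the bridgeheads of a bicyclic product whose three bridges have two atoms each: N9 and N10, C6 and N7, C11 and C8. The drawn product has stereocentres at C3, C5 and C8, and the carbonyl group with its tert-butyl group stays on C8. In the transition state the ketone's carbonyl group is s-cis to the reacting C11-C8 double bond. That leaves the height of the barrier.

Each number in a solvent rests on single points at the gas-phase geometries, in electronic energy at B3LYP-D3(BJ)/def2-SVP, and is set against the gas phase; the barrier is counted from the complex of the two partners; up to 0.5 kcal/mol counts as about the same. For this step the calculation gives a barrier of 21.7 kcal/mol in the gas phase. In the conductor-like model acetonitrile lowers the barrier by 1.3 kcal/mol and toluene lowers it by 0.6 kcal/mol. In SMD acetonitrile lowers the barrier by 0.6 kcal/mol and toluene raises it by 0.8 kcal/mol. The two continuum models part most for toluene: SMD gives a barrier 1.4 kcal/mol higher than the conductor-like model. The charges are IAO charges. The labelled atoms are the triazine atoms C3, N9, N10, C5, N7 and C6 and the vinyl carbons C8 and C11, and at them C3-C11 and C5-C8 form, C3-N9, N10-C5, C6-C3, C5-N7 and C11-C8 drop to single bonds, and N9-N10 and C6-N7 rise to double bonds. Signs aside, the labelled atoms bear about as much charge at the transition state as at the reactant end of the path. Take 100 steps computed alike whose labelled atoms bear about as much charge, signs aside, at the transition state: acetonitrile in the conductor-like model lowers the barrier in 48 of them, leaves it about the same in 35 and raises it in 17; this step is among the 48 with the lower barrier; in SMD acetonitrile lowers this step's barrier.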